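Bonds to make and break in `C[C:8]#[N+:9][O-:2].CN(c1ccccc1)[C:7]#[N:6]>>CN(c1ccccc1)[c:7]1[o:2][n:9][c:8](C)[n:6]1`: C8-N6 and O2-C7 are the two to make, and none breaks outright. As drawn, from left to right, this step is a 1,3-dipolar cycloaddition of a nitrile oxide to a nitrile. On the left stand two molecules. The nitrile oxide `C[C:8]#[N+:9][O-:2]` is built on a chain of three atoms, C8, N9 and O2: C8 carries a methyl group and is triple-bonded to N9, N9 is singly bonded to O2, and the formal charges are plus on N9 and minus on O2. The nitrile `CN([C:7]#[N:6])c1ccccc1` has a triple bond between C7 and N6, with N6 at the end of the molecule, and C7 carries an amine nitrogen bearing one methyl group and one phenyl ring. On the right stands one molecule, `C[c:8]1[n:9][o:2][c:7](N(C)c2ccccc2)[n:6]1`, with no formal charges, built on a five-membered ring that runs O2, N9, C8, N6, C7 and back to O2. The new bonds tie the ends of the chain, C8 and O2, to the two atoms of the nitrile triple bond. C8-N9 and N6-C7 are triple bonds on the left and ring bonds on the right. Only the level of the energy changes: the geometries are those of B3LYP-D3(BJ)/def2-SVP; each reaction energy is taken between the separate, relaxed molecules of the two sides; electronic energies in the gas phase are used throughout. The reaction energy of this step is -56.4 kcal/mol at B3LYP/def2-SVP, -61.0 kcal/mol at B3LYP-D3(BJ)/def2-SVP: a shift of -4.6 kcal/mol. In this class, with 66 steps counted, shifts run from -5.0 kcal/mol to -3.7 kcal/mol in eight cases of ten, with a median of -4.4 kcal/mol; among those counted, this step lies inside that span. On a further step of the class, take 4.4 kcal/mol off the value at B3LYP/def2-SVP, and the result estimates its reaction energy at B3LYP-D3(BJ)/def2-SVP, with a margin of 0.7 kcal/mol (how far the span above reaches from its median); the margin is on the shift between the two levels alone, not on how accurate either level is. For this step the rule yields -56.4 kcal/mol less 4.4 kcal/mol, that is -60.8 kcal/mol, against -61.0 kcal/mol at B3LYP-D3(BJ)/def2-SVP, a gap of 0.2 kcal/mol, inside the margin.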